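What happens to the ylide in `C[S@@+:4]([CH-:8]c1ccoc1)[CH:3]1CCC[CH2:7]1>>C[S:4][CH2:8]c1ccoc1.C1C[CH:3]=[CH:7]C1`, and which bonds have to change?

Three bonds have to change: H7-C8 forms, while H7-C7 and C3-S4 break. The step drawn here, read from left to right, is an alpha',beta elimination of a free sulfonium ylide over five centres, the ylide carbon taking the beta hydrogen, giving an alkene and a sulfide. The reactant `C[S@@+:4]([CH-:8]c1ccoc1)[CH:3]1CCC[CH2:7]1` is a neutral molecule with two formal charges on neighbouring atoms: S4 carries the positive charge and C8 the negative one. S4 is a stereocentre as drawn, and it holds three carbons: a methyl group, the ylide carbon C8, and C3 of a cyclopentane ring. C8 bears one hydrogen and a furan ring, attached at a furan carbon one atom removed from the oxygen. C3 carries one hydrogen and is bonded to its ring neighbour C7. C7 is a methylene carbon, with H7 and a second hydrogen. In the sulfide `C[S:4][CH2:8]c1ccoc1`, S4 is neutral and C8 is a methylene carbon bearing the former H7. In the cyclopentene `[CH:7]1=[CH:3]CCC1`, C7-C3 rises to a double bond.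

Both barriers are electronic energies in the gas phase, counted from the reactant at its lowest located minimum, on geometries from B3LYP-D3(BJ)/def2-SVP. This step's barrier reads 10.9 kcal/mol at B3LYP-D3(BJ)/def2-SVP and 14.9 kcal/mol at B3LYP-D3(BJ)/def2-TZVP, a move by +4.0 kcal/mol. The moves of 62 steps computed alike in its class have the median +3.5 kcal/mol; the middle eight tenths reach from +3.1 kcal/mol to +4.0 kcal/mol: this step lies at the upper edge of that span. In eight of ten or more of these steps the class's median, added to the barrier at B3LYP-D3(BJ)/def2-SVP, gave the barrier at B3LYP-D3(BJ)/def2-TZVP to within 0.5 kcal/mol: on a next step of the class computed alike allow for that much. Before anything is added, this step's two barriers stand 4.0 kcal/mol apart; counting the median in, the sum is 14.4 kcal/mol, the distance 0.5 kcal/mol: within the allowance. This step does not belong to the 62 steps counted.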